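`C[C:3]#[CH:2].CC(=O)OC[S:6][OH:8]`

The group that varies stands directly on S6, an atom that gains a bond in this reaction. In the acetoxymethyl member, `C[C:3]#[CH:2].CC(=O)OC[S:6][OH:8]>>CC(=O)OC[S@@:6]([C:3](C)=[CH2:2])=[O:8]`, S6 carries a methylene carbon linked through oxygen to an acetyl group. In the cyclopentyl member, `C[C:3]#[CH:2].C1CCC([S:6][OH:8])C1>>C[C:3](=[CH2:2])[S@:6](C1CCCC1)=[O:8]`, S6 carries a carbon of the cyclopentyl ring. The alkyne partner is identical in both: C2 is its terminal carbon and C3 bears the methyl group. The sulfur partner holds the hydroxyl unit, with O8 bonded to S6. As drawn, H8 moves from O8 to C2 while C3 and S6 become bonded, so C2-H8 and C3-S6 form and O8-H8 breaks in the same step.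

Three questions are open. What does exchanging the group on S6 do to the barrier? Do the bonds at the transition state stand differently in the two members? Where does each step end?

For the energies, the setting, unless another is named: electronic energy, ωB97M-V/def2-TZVP//B3LYP-D3(BJ)/def2-SVP, the gas phase, with a barrier measured from the separated molecules. In the calculation, from the cyclopentyl member to the acetoxymethyl member the barrier in electronic energy above the separated molecules at ωB97M-V/def2-TZVP//B3LYP-D3(BJ)/def2-SVP in the gas phase goes up by 6.0 kcal/mol, from 13.7 kcal/mol to 19.7 kcal/mol.

Now the transition states. Charges are IAO charges and bond orders are Wiberg bond orders in the IAO basis, at B3LYP-D3(BJ)/def2-SVP. On the position along the path, the transition state is central in both members. The bond to ask about next is C3-S6, which forms at the atom carrying the group. How does it stand against the bond that breaks? At the transition state of the acetoxymethyl member, O8-H8 and C3-S6 are about equally far along. The transfer of H8 comes next: how do O8-H8 and C2-H8 compare within each member? At the transition state of the acetoxymethyl member, O8-H8 and C2-H8 are about equally far along, and O8-H8 and C2-H8 are about equally far along at the transition state of the cyclopentyl member. Setting the members side by side, the two members are about the same in the share of its change in bond order that C2-H8 has made, the share of its change in bond order that C3-S6 has made, the share of its change in bond order that O8-H8 has made, the charge on C2, the charge on C3, the charge on S6, the charge on O8 and the charge on H8, all at the transition state.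

The step ends at a product in which S6 is bonded to C3 and carries a double bond to O8, and C2-C3 has dropped from a triple to a double bond. For the two ends of the path, the reaction energy in electronic energy between the separate, relaxed molecules of the two sides at ωB97M-V/def2-TZVP//B3LYP-D3(BJ)/def2-SVP in the gas phase for the acetoxymethyl member, -22.9 kcal/mol, is higher than that for the cyclopentyl member, -30.9 kcal/mol. The barriers can also be read at the level used for the geometries: the barrier in electronic energy above the separated molecules at B3LYP-D3(BJ)/def2-SVP in the gas phase for the acetoxymethyl member, 13.6 kcal/mol, is higher than that for the cyclopentyl member, 7.5 kcal/mol.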